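What the forecaster saw: the structures, the bonds that change, the level and the medium. What it did not see: any number of the calculation. The step as drawn is `O=[c:8]1[o:6][n:2][c:9](-[c:5]2ccc(OC(F)(F)F)nc2)[o:1]1>>O=[C:8]=[O:6].FC(F)(F)Oc1cc[c:5]([N:2]=[C:9]=[O:1])cn1`. The step drawn here, read from left to right, is a loss of carbon dioxide from a dioxazolone to an isocyanate (the Lossen type).

Reading the reactant: a five-membered ring of O1, C8, O6, N2 and C9. C8 carries the exocyclic carbonyl oxygen. C9 carries the pyridine ring through C5, and that ring bears a trifluoromethoxy group. Three bonds break: N2-O6, C8-O1 and C5-C9. One bond forms: C5-N2. So C8 leaves with O6 as carbon dioxide, and C5 moves from C9 to N2. O6-C8 rises to a double bond and C9-O1 rises to a double bond, which leaves C9 as the isocyanate carbon.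

The forecaster reasoned that the aryl carbon would shift to the nitrogen as that nitrogen lost its oxygen. The forecaster judged the nitrogen-oxygen bond to be the weakest link of the ring. It expected N2-O6 to be well stretched at the transition state and still present. C5 should still bridge C9 and N2 at that point, with C5-N2 clearly longer than the final bond. The forecaster reasoned that the pyridine ring should be a slightly less eager migrating group than a plain phenyl. Loss of carbon dioxide was thought to be a large driving force. The forecaster reasoned that a ring like this should survive room temperature and fragment on moderate heating, and it inferred its barrier from that. Bond breaking should be advanced at the transition state, while the new bond should be only partly made. A strongly exergonic fragmentation should pull the saddle toward the reactant side. The forecaster concluded that the transition state should be central.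

Now the transition state itself. The calculation locates it with a single imaginary frequency of 387i cm-1. Start with the ring's nitrogen-oxygen bond, where the optimised structures have N2-O6 measuring 1.40 Å at the reactant end of the path, then N2-O6 measuring 1.92 Å at the transition state. The forecast of 1.85 Å for N2-O6 was 0.07 Å too short, which counts as a hit. The new bond is next: C5-N2 measuring 1.39 Å at the product end of the path, set against C5-N2 measuring 2.15 Å at the transition state. The forecast of 2.05 Å for C5-N2 was 0.10 Å too short, which counts as a hit. On the C8 side of the ring there is C8-O1 measuring 1.39 Å at the reactant end of the path, then C8-O1 measuring 2.18 Å at the transition state. Over at the aryl link one finds C5-C9 measuring 1.46 Å at the reactant end of the path, then C5-C9 measuring 1.52 Å at the transition state.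

Bond orders next. Bond orders are Wiberg bond orders in the IAO basis and charges are IAO charges, at B3LYP-D3(BJ)/def2-SVP. The two ring bonds that break give N2-O6 with a bond order of 0.36 at the transition state and C8-O1 with a bond order of 0.17. The aryl link and the new bond give C5-C9 with a bond order of 0.86 and C5-N2 with a bond order of 0.16. Take the ring oxygen that stays on C9: the calculation puts there a charge of -0.30 e on O1 at the reactant end of the path, then a charge of -0.47 e on O1 at the transition state. Back to the imaginary mode: of the stretching of the four forming and breaking bonds in the imaginary mode, N2-O6 makes up 44%, and of the stretching of the four forming and breaking bonds in the imaginary mode, C8-O1 makes up 36%.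

How far has each bond come? N2-O6 has covered 64% of the way to its product bond order at the transition state, and C8-O1 has covered 82% of the way to its product bond order. Of the other two, C5-C9 has covered 20% of the way to its product bond order, and C5-N2 has covered 14% of the way to its product bond order. On average the four forming and breaking bonds stand at 45% of their change in bond order. The blind forecast that the transition state would be central holds: this is a central transition state. Along the path the bonds change in one stage.

On to the energies: barriers are counted from the minimum at the reactant end of the path; unless something else is named they are given in free energy (harmonic, 1 M), in the gas phase, at ωB97M-V/def2-TZVP//B3LYP-D3(BJ)/def2-SVP. End to end, the step comes to a -47.4 kcal/mol reaction energy in free energy (harmonic, 1 M) between the minima at the two ends of the path at ωB97M-V/def2-TZVP//B3LYP-D3(BJ)/def2-SVP in the gas phase. How high is the climb? On the geometries optimised at B3LYP-D3(BJ)/def2-SVP, the saddle point's and those of the minima on both sides, the barrier in free energy (harmonic, 1 M) above the minimum at the reactant end of the path in the gas phase comes to 37.3 kcal/mol at B3LYP-D3(BJ)/def2-SVP, 36.4 kcal/mol at B3LYP-D3(BJ)/6-31G(d), 37.9 kcal/mol at ωB97X-D/6-311+G(d,p), 44.1 kcal/mol at ωB97X-D/def2-SVP and 39.7 kcal/mol at ωB97M-V/def2-TZVP. The blind forecast of 32.0 kcal/mol for the barrier in free energy (harmonic, 1 M) above the minimum at the reactant end of the path at ωB97M-V/def2-TZVP//B3LYP-D3(BJ)/def2-SVP in the gas phase was 7.7 kcal/mol too low.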